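I start where the forecaster started. The forecaster pictured two allylic hydrogens handed to one another around a ring while the double bond moves outward. I keep that thought in view and read the structures myself.

The reactant is `C/[C:3](=[CH:2]/[CH3:4])[CH2:8]C`. C3 and C2 share the double bond. C4 is the methyl carbon on C2 and it carries H4. C8 is the methylene carbon on C3 and it carries H8. The products are `C/[C:3]([CH:2]=[CH2:4])=[CH:8]/C` and `[H][H]`. I list what must happen. C4-H4 breaks. C8-H8 breaks. H8-H4 forms. C2-C4 rises to a double bond. C2-C3 drops to a single bond. C3-C8 rises to a double bond. The reacting atoms are H8, C8, C3, C2, C4 and H4, a ring of six atoms at the transition state.

Now the forecast, step by step. The forecaster reasoned that C4 and C8 lie on the same side of the double bond, so that the two hydrogens could reach one another. It reasoned that a diene plus dihydrogen should lie well above the alkene in energy. It argued that one new bond between the hydrogens would have to pay for two carbon-hydrogen bonds given up at once. The forecaster concluded that the barrier should be high and should exceed the energy cost of the reaction itself. From that energy cost the forecaster inferred that the transition state would look like the products. The carbon-hydrogen bonds were expected to be considerably stretched. The bond between the two hydrogens was expected to be close to its final length. The forecaster judged the transition state to be late.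

That is the forecast. I move on to the calculation, geometry first.

I ask what the new bond looks like at the saddle point. The optimised structure has H8-H4 at 0.92 Å at the transition state, and the separated product has H8-H4 at 0.76 Å at the product end of the path. On this distance, the blind forecast of 0.92 Å for H8-H4 at the transition state is exactly the calculated value and counts as a hit.

Next the methyl side. The bond starts with C4-H4 at 1.10 Å at the reactant end of the path and the saddle point shows C4-H4 at 1.70 Å at the transition state. The forecast of 1.52 Å for C4-H4 is 0.18 Å shorter than the calculated value.

Then the methylene side. Here the reactant has C8-H8 at 1.10 Å at the reactant end of the path, and at the top I find C8-H8 at 1.63 Å at the transition state. Setting the two breaking bonds side by side, C8-H8 at the transition state, 1.63 Å, is shorter than C4-H4, 1.70 Å.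

Lengths are one measure. I want bond orders as well, and a convention comes with them: charges are IAO charges and bond orders are Wiberg bond orders in the IAO basis, at B3LYP-D3(BJ)/def2-SVP. For the two breaking bonds, the bond order of C4-H4 at the transition state, 0.31, and that of C8-H8, 0.32, are about the same. The new bond comes with an H8-H4 bond order of 0.60 at the transition state. The carbon chain has moved too. It shows a C2-C4 bond order of 1.51, a C2-C3 bond order of 1.40 and a C3-C8 bond order of 1.43.

How does the motion run along the path? The path has a single stage. Along the path C4-H4 and C8-H8 change together, and along the path C4-H4 and H8-H4 change together. The measure of that evenness is a synchronicity of 0.96 at the transition state. The saddle point carries a single imaginary frequency of 1015i cm-1.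

How far has the whole change come at the top? The three forming and breaking bonds have made 65% of their change in bond order on average at the transition state. As to where the saddle point sits, the blind forecast that the transition state would be late holds: the transition state is late.

Now the energies. I fix the convention before I name one: unless something else is named, an energy here is an electronic energy at ωB97M-V/def2-TZVP on geometries from B3LYP-D3(BJ)/def2-SVP in the gas phase, and a barrier is counted from the minimum at the reactant end of the path. The two ends of the path are separated by a 36.4 kcal/mol reaction energy in electronic energy between the minima at the two ends of the path at ωB97M-V/def2-TZVP//B3LYP-D3(BJ)/def2-SVP in the gas phase. The climb to the saddle point comes out as a barrier of 72.3 kcal/mol in electronic energy above the minimum at the reactant end of the path at ωB97M-V/def2-TZVP//B3LYP-D3(BJ)/def2-SVP in the gas phase. For that height, the blind forecast of 65.0 kcal/mol for the barrier in electronic energy above the minimum at the reactant end of the path at ωB97M-V/def2-TZVP//B3LYP-D3(BJ)/def2-SVP in the gas phase lies 7.3 kcal/mol under the calculated value.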